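In `FC(F)(F)[C:6]1=[CH:4][C@H:1](c2ccoc2)[O:5]1>>FC(F)(F)[C:6](/[CH:4]=[CH:1]/c1ccoc1)=[O:5]`, a trifluoromethyl group sits on C6 and a furan ring sits on C1, joined through a furan carbon that is not bonded to the furan oxygen. The reactant is a four-membered ring that holds one oxygen atom and one carbon-carbon double bond. The ring oxygen O5 is bonded to C1 and to C6, and the double bond joins C6 to C4. C1 is the saturated ring carbon: a stereocentre that bears one hydrogen beside the furan ring. C4 lies between C1 and C6 and bears one hydrogen and no other group. One bond breaks: O5-C1, the single bond from the ring oxygen to the saturated carbon, and the ring opens. O5-C6 rises to a double bond, C6-C4 drops to a single bond, and C4-C1 rises to a double bond. The product is an open-chain ketone: C6 bears the carbonyl oxygen, C4 and C1 each bear one hydrogen on the new double bond, drawn in the (E) form, and C1 is no longer a stereocentre. For this reaction's class there is a card (a summary in numbers, counted over reactions of one class), made from 54 reactions that we computed ourselves; as drawn, each is a four-electron ring opening of a 2H-oxete; these reactions all start from a 2H-oxete with a group at position 2, the saturated carbon, a 3-methyl or 4-methyl-2H-oxete with a group at position 2, a 2-methyl-2H-oxete with a group at position 3 or 4, or a 2H-oxete with a trifluoromethyl group at position 4 and a group at position 2; for each the path counted is the one that forms the new stereogenic double bond in the (E) form. All energies here are electronic, at ωB97M-V/def2-TZVP//B3LYP-D3(BJ)/def2-SVP in the gas phase, and a barrier is measured from the minimum at the reactant end of the path. On the card the middle eight tenths of the barriers run from 15.2 kcal/mol to 27.5 kcal/mol, around a median of 21.2 kcal/mol. As an estimate for a member left out, the median of the others has a mean absolute error of 3.9 kcal/mol; for 31% of the members it lies within two kcal/mol. Left out in its turn, this reaction is given 21.3 kcal/mol. For this reaction the calculation gives a barrier of 18.5 kcal/mol. This reaction's barrier falls inside the span of eight of ten of the card's barriers. The estimate stands 2.8 kcal/mol too high, which is smaller than the 3.9 kcal/mol that the card errs by on the mean. At the saddle point, for O5-C1 eight of ten of the card's reactions have 1.96 Å to 2.01 Å, the card estimates 1.98 Å, and the calculation gives 1.98 Å.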